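`C[C:2]#[N+:3][N-:8]c1ccccc1.C[C:5]#[CH:7]>>C[c:2]1[n:3][n:8](-c2ccccc2)[c:5](C)[cH:7]1`

`C[C:2]#[N+:3][N-:8]c1ccccc1.CO[C:5]#[CH:7]>>CO[c:5]1[n:8](-c2ccccc2)[n:3][c:2](C)[cH:7]1`

The pair shown is made of two reactions of a single class: each time, from left to right as drawn, a 1,3-dipolar cycloaddition of a nitrile imine to an alkyne.

One group is swapped between the two: the methyl member has a methyl group on C5, the methoxy member a methoxy group, bound to C5 through its oxygen. On the left-hand side of each reaction stand two molecules. One is the nitrile imine, a chain of C2, N3 and N8, with a triple bond between C2 and N3, a positive formal charge on N3 and a negative one on N8; C2 carries a methyl group and N8 a phenyl ring. The other is the alkyne, with its triple bond between C5 and C7 and a hydrogen on C7. On the right-hand side stands one molecule, a five-membered ring of C2, N3, N8, C5 and C7. Two bonds are new there, in both members: C2-C7 and N8-C5. No bond is gone outright; the triple bonds C2-N3 and C7-C5 are now ring bonds, and the formal charges are gone. The changed group sits on an atom whose bonds change, on either side: on C5 of the alkyne, and on C5 of the ring, right beside N8.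

Structures are not part of the comparison: reactants and products are those of B3LYP-D3(BJ)/def2-SVP, and so are the harmonic frequencies; lower means further towards the negative; at 1.0 kcal/mol or less apart, two reaction energies are too close to call; the level B3LYP-D3(BJ)/def2-SVP and the gas phase are common to the four reaction energies; right-hand side less left-hand side, taken between the separate, relaxed molecules of the two sides: that is either member's reaction energy; each free energy is that of ideal gases at 1 atm and 298.15 K; where two molecules become one, the free motion of two is traded for vibration in one, and the entropy so lost puts the reaction energy in free energy above the electronic one. The methyl member has a reaction energy of -104.6 kcal/mol in electronic energy, the methoxy member one of -113.8 kcal/mol; the methoxy member's reaction energy is the lower of the two, by 9.2 kcal/mol. In free energy the methyl member shows a reaction energy of -85.3 kcal/mol, the methoxy member one of -93.6 kcal/mol; the difference comes to 8.3 kcal/mol, and the lower value belongs to the methoxy member. The difference, the methoxy member's reaction energy less the methyl member's, is itself a reaction energy: that of a formal exchange, the methoxy member's reaction run forwards and the methyl member's run backwards. The step from electronic energy to free energy changes the reaction energy of the methyl member by +19.3 kcal/mol and that of the methoxy member by +20.2 kcal/mol: the difference goes from -9.2 kcal/mol to -8.3 kcal/mol, a change of 0.9 kcal/mol. For this class the count runs over 190 pairs, which draw on 199 reactions: 0.5 kcal/mol is the median size of a difference's change, 19.4 kcal/mol that of a reaction energy's shift; in eight pairs out of ten the change is 1.0 kcal/mol or less; for the 136 pairs that can be ranked in electronic energy, the ranking in free energy is the same in 130, reversed in 1 and too close to call in 5; this pair is one of the pairs counted for the class. In the case of one more pair from this class, the difference in electronic energy serves as the estimate in free energy, to within 1.0 kcal/mol eight times out of ten; the ranking is kept in 130 of 136 ranked pairs; for a single reaction energy the median shift is 19.4 kcal/mol: at least twice a difference's 0.5 kcal/mol; the counts compare one setting with the other and give no verdict on the harmonic treatment. This pair: a change of 0.9 kcal/mol in the difference, within the 1.0 kcal/mol that covers eight pairs in ten; and the methoxy member keeps the lower reaction energy from electronic energy to free energy.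

How often such an estimate holds was counted on some computed cases of the class; for further cases it may hold less often.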